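`FC(F)(F)[C:1]1=[C:7](c2ccc(Cl)cc2)[C@H:5]2CC[C@@H:3]1[C:9]2=[O:2]>>[O+:2]#[C-:9].FC(F)(F)[C:1]1=[CH:3]CC[CH:5]=[C:7]1c1ccc(Cl)cc1`

`FC(F)(F)[C:1]1=[C:7](Br)[C@@H:5]2CC[C@H:3]1[C:9]2=[O:2]>>[O+:2]#[C-:9].FC(F)(F)[C:1]1=[CH:3]CC[CH:5]=[C:7]1Br`

Each of the two reactions drawn here, read from left to right, is a cheletropic loss of carbon monoxide from a cyclic ketone to a diene.

The single change between the two structures stands on C7: the 4-chlorophenyl member carries a 4-chlorophenyl group there, and the bromo member a bromine atom. The rest of the skeleton is common to both, the trifluoromethyl group on C1 included. Each reactant is a bridged bicyclic ketone, a six-membered carbocycle spanned by a one-carbon carbonyl bridge. The carbonyl carbon C9, double-bonded to O2, is attached to the bridgehead carbons C3 and C5. Two other bridges link those bridgeheads: two methylene groups on one side and, on the other, the double bond C7-C1, with C1 bonded to C3 and C7 bonded to C5. Two bonds break in each reaction, C5-C9 and C3-C9, and no bond forms between atoms that were apart in the reactant. As drawn, C5-C7 rises to a double bond, C1-C3 rises to a double bond, C9-O2 rises to a triple bond, and C7-C1 drops to a single bond. C9 and O2 depart as carbon monoxide, one product of both reactions. The group that varies sits on C7, an end of neither breaking bond: C7 is bonded directly to C5, an atom that loses its bond to C9. The other product is a cyclohexadiene with conjugated double bonds at C1-C3 and C5-C7, and it keeps the trifluoromethyl group on C1 and the varied group on C7.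

No lower barrier is named where the two lie within 1.0 kcal/mol; no structure is optimised anew for the other kind of energy: geometries and harmonic frequencies are those of B3LYP-D3(BJ)/def2-SVP; both members' barriers are counted from the reactant at its lowest located minimum; the numbers compared are barriers at B3LYP-D3(BJ)/def2-SVP in the gas phase; 298.15 K and 1 atm, ideal gas, are the conditions of the free energies. In electronic energy the barrier is 36.3 kcal/mol for the 4-chlorophenyl member and 34.8 kcal/mol for the bromo member: the two lie 1.5 kcal/mol apart, and the bromo member has the lower barrier. The 4-chlorophenyl member's barrier stands at 33.0 kcal/mol and the bromo member's at 31.9 kcal/mol in free energy; the bromo member's is the lower by 1.1 kcal/mol. The change from electronic energy to free energy moves the 4-chlorophenyl member's barrier by -3.3 kcal/mol and the bromo member's by -2.9 kcal/mol; the bromo member's barrier less the 4-chlorophenyl member's makes a gap of -1.5 kcal/mol before the change and of -1.1 kcal/mol after, a move of 0.4 kcal/mol. Taking the counted pairs of the class together, 320 pairs of 264 reactions, the sizes of the moves have these medians: 3.0 kcal/mol for a barrier, 0.3 kcal/mol for a gap; for eight of ten gaps the move is 0.8 kcal/mol or less; among the 131 pairs with a called gap in electronic energy the order is the same in free energy for 111, the other way round for none and too close to call for 20; this pair is one of those counted. When a further pair of the class is taken up, the estimate of the gap in free energy is the gap in electronic energy, to within 0.8 kcal/mol in eight cases of ten; a single barrier is another matter: its median move, 3.0 kcal/mol, is at least twice the gap's, 0.3 kcal/mol; what is counted is what the change of the kind of energy does to a pair's gap, not the error of the harmonic treatment. Here the gap moves by 0.4 kcal/mol, which is within the allowance of 0.8 kcal/mol; the bromo member has the lower barrier in electronic energy and in free energy alike: the order holds.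

How often such an estimate holds was counted on some computed cases of the class; for further cases it may hold less often.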